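Bonds to make and break, from the drawn reaction `Brc1ccc(C[C:4]#[CH:2])cc1.Cl[B:8](Cl)[Cl:5]>>Cl[B:8](Cl)/[C:4](Cc1ccc(Br)cc1)=[CH:2]\[Cl:5]`: C4-B8 forms, C2-Cl5 forms, B8-Cl5 breaks. As drawn, from left to right, this step is a haloboration of an alkyne, boron and the halogen adding to one side over four centres.

Reading the drawing: C4 carries the methylene that leads to the ring with the bromine, and C2 carries a hydrogen. B8 starts with three chlorines and ends with two, and Cl5 is the one that travels to C2. C4-C2 is drawn triple on the left and double on the right. The ring, its bromine and the methylene stay as drawn.

The saddle point and the minima on both sides were optimised at B3LYP-D3(BJ)/def2-SVP in the gas phase. Every other level is a single point on those structures. What does each single point do to the barrier? How high is the saddle point at each level? And what is the reaction energy at each?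

The setting, unless another is named: electronic energy, B3LYP-D3(BJ)/def2-SVP, the gas phase, with a barrier measured from the separated molecules.

Shifts come ahead of the barriers, one functional at a time, each with its basis sets. First functional, first basis set: in electronic energy in the gas phase, the change from B3LYP-D3(BJ)/def2-SVP to M06-2X/6-31G(d)//B3LYP-D3(BJ)/def2-SVP raises the barrier, counted from the separated molecules, by 3.8 kcal/mol. Same functional, second basis set: in electronic energy in the gas phase, the change from B3LYP-D3(BJ)/def2-SVP to M06-2X/def2-TZVP//B3LYP-D3(BJ)/def2-SVP raises the barrier, counted from the separated molecules, by 7.7 kcal/mol. Second functional, first of its two basis sets: in electronic energy in the gas phase, the change from B3LYP-D3(BJ)/def2-SVP to PBE0-D3(BJ)/def2-SVP//B3LYP-D3(BJ)/def2-SVP lowers the barrier, counted from the separated molecules, by 2.6 kcal/mol. Same functional, its second basis set: in electronic energy in the gas phase, the change from B3LYP-D3(BJ)/def2-SVP to PBE0-D3(BJ)/def2-TZVP//B3LYP-D3(BJ)/def2-SVP raises the barrier, counted from the separated molecules, by 1.8 kcal/mol. Third functional, with its one basis set: in electronic energy in the gas phase, the change from B3LYP-D3(BJ)/def2-SVP to ωB97M-V/def2-TZVP//B3LYP-D3(BJ)/def2-SVP raises the barrier, counted from the separated molecules, by 5.2 kcal/mol.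

Now the height of the saddle point itself, level by level: with the saddle point and the minima on both sides kept as optimised at B3LYP-D3(BJ)/def2-SVP, the barrier in electronic energy above the separated molecules in the gas phase comes to 12.9 kcal/mol at B3LYP-D3(BJ)/def2-SVP, 16.7 kcal/mol at M06-2X/6-31G(d), 20.6 kcal/mol at M06-2X/def2-TZVP, 10.3 kcal/mol at PBE0-D3(BJ)/def2-SVP, 14.7 kcal/mol at PBE0-D3(BJ)/def2-TZVP and 18.1 kcal/mol at ωB97M-V/def2-TZVP.

Next, the two ends of the step, in the same order of levels. The calculation starts from a -21.6 kcal/mol reaction energy at B3LYP-D3(BJ)/def2-SVP in the gas phase, in electronic energy, between the separate, relaxed molecules of the two sides. The first single point carries a -21.1 kcal/mol reaction energy at M06-2X/6-31G(d)//B3LYP-D3(BJ)/def2-SVP in the gas phase, in electronic energy, between the separate, relaxed molecules of the two sides. Its partner with the second basis set carries a -16.4 kcal/mol reaction energy at M06-2X/def2-TZVP//B3LYP-D3(BJ)/def2-SVP in the gas phase, in electronic energy, between the separate, relaxed molecules of the two sides. For the second functional, the entry with the first basis set is a -24.6 kcal/mol reaction energy at PBE0-D3(BJ)/def2-SVP//B3LYP-D3(BJ)/def2-SVP in the gas phase, in electronic energy, between the separate, relaxed molecules of the two sides. With its second basis set the entry is a -22.4 kcal/mol reaction energy at PBE0-D3(BJ)/def2-TZVP//B3LYP-D3(BJ)/def2-SVP in the gas phase, in electronic energy, between the separate, relaxed molecules of the two sides. The third functional closes the list with a -17.7 kcal/mol reaction energy at ωB97M-V/def2-TZVP//B3LYP-D3(BJ)/def2-SVP in the gas phase, in electronic energy, between the separate, relaxed molecules of the two sides.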